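In the reaction `O=[C:7]=[CH:2]F.CCO[CH:5]=[CH2:4]>>CCO[C@H:5]1[C@H:2](F)[C:7](=O)[CH2:4]1`, C2-C5 forms and C7-C4 forms, while C2-C7 drops to a single bond and C4-C5 drops to a single bond. The step drawn here, read from left to right, is a [2+2] cycloaddition of a ketene with an alkene to a cyclobutanone. The ketene `O=[C:7]=[CH:2]F` is fluoroketene: C7 is its central carbon, double-bonded to oxygen and to C2, and C2 bears one fluorine and one hydrogen. The alkene `[CH2:4]=[CH:5]OCC` is ethyl vinyl ether: C5 bears the ethoxy group and one hydrogen, and C4 is a methylene end. The product `CCO[C@@H:5]1[CH2:4][C:7](=O)[C@H:2]1F` is one molecule, a cyclobutanone with the ring sequence C7, C2, C5, C4, in which each reactant supplies two adjacent ring atoms. The fluorine and the ethoxy group stand on neighbouring ring atoms. C2 and C5 are stereocentres in the product as drawn, each with a defined configuration, and neither reactant has a stereocentre. Everything here is at B3LYP-D3(BJ)/def2-SVP in the gas phase, the geometries and harmonic frequencies too; both reaction energies are differences between the separate, relaxed molecules of the two sides, product side less reactant side; the class is one in which two molecules become one; free energies are for ideal gases at 298.15 K, each species at 1 atm. The correction of this step is +16.1 kcal/mol: its reaction energy is -38.3 kcal/mol in electronic energy and -22.2 kcal/mol in free energy. By itself the entropy term is +13.5 kcal/mol: of two molecules' translation and rotation only one molecule's is left in the product; zero-point energy and thermal enthalpy make up the other +2.6 kcal/mol of the correction. Taking every class together, over 22,021 computed steps in which two molecules become one, none larger than 28 non-hydrogen atoms, around a median of +18.1 kcal/mol, four in five of the corrections lie from +16.1 kcal/mol to +19.7 kcal/mol; without a class to go by, the estimate is the electronic reaction energy plus 18.1 kcal/mol, give or take 2.0 kcal/mol. That margin comes from the classes counted, most of them cycloadditions, and does not hold for every class: many steps that join two molecules add only about 15 kcal/mol. The 85 steps counted for this class have their median correction at +17.1 kcal/mol, and four in five of the corrections lie between +16.0 kcal/mol and +18.3 kcal/mol; this step lies inside that range. On a further step of the class the estimate of the reaction energy in free energy is its electronic reaction energy plus 17.1 kcal/mol, give or take 1.2 kcal/mol, that range's farthest reach from its median; neither margin says how accurate a reaction energy is at this level: each measures the spread of the correction. Here the rule by the count of molecules yields -20.2 kcal/mol and the calculation -22.2 kcal/mol: a gap of 2.0 kcal/mol, inside that rule's margin of 2.0 kcal/mol. By the class's median, -38.3 kcal/mol plus 17.1 kcal/mol, the estimate for this step is -21.2 kcal/mol: a gap of 1.0 kcal/mol to the computed -22.2 kcal/mol, inside the class's margin of 1.2 kcal/mol; here the class's rule comes nearer.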